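Two new bonds have to be made in `COc1ccccc1[C:2]#[N+:6][O-:9].Cl[CH:3]=[CH2:8]>>COc1ccccc1[C:2]1=[N:6][O:9][CH2:8][C@H:3]1Cl`: C2-C3 and O9-C8. C3-C8 drops to a single bond, and C2-N6 is drawn triple on the left and double on the right. The methoxyphenyl group stays on C2 and the chlorine stays on C3, so the product holds a five-membered ring of C2, N6, O9, C8 and C3.

The step drawn here, read from left to right, is a 1,3-dipolar cycloaddition of a nitrile oxide to an alkene.

Before planning around this step, I want to know how high the climb is. Which number do I quote for it, when one saddle point can be quoted in several ways? How far does the figure move with the kind of energy, and how far with the method?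

What follows is electronic energy at ωB97M-V/def2-TZVP on geometries from B3LYP-D3(BJ)/def2-SVP in the gas phase, with each barrier counted from the separated molecules, wherever nothing else is named. Counted that way, the calculation finds a barrier that comes to 14.8 kcal/mol in electronic energy above the separated molecules at ωB97M-V/def2-TZVP//B3LYP-D3(BJ)/def2-SVP in the gas phase.

Now the vibrations come in, one term at a time. The next stop is a barrier that comes to 15.7 kcal/mol in electronic energy with zero-point energy above the separated molecules at ωB97M-V/def2-TZVP//B3LYP-D3(BJ)/def2-SVP in the gas phase. Then comes a barrier that comes to 15.1 kcal/mol in enthalpy above the separated molecules at ωB97M-V/def2-TZVP//B3LYP-D3(BJ)/def2-SVP in the gas phase. The number I care about when I choose conditions is the free energy, and here the step shows a barrier that comes to 28.2 kcal/mol in free energy (harmonic, 1 atm) above the separated molecules at ωB97M-V/def2-TZVP//B3LYP-D3(BJ)/def2-SVP in the gas phase. Going from electronic energy to free energy (harmonic, 1 atm) at B3LYP-D3(BJ)/def2-SVP in the gas phase raises the barrier, counted from the separated molecules, by 13.4 kcal/mol.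

There is still a choice in how the soft vibrations are handled. One treatment places each vibration's entropy between that of a harmonic oscillator and that of a free rotor, closer to the rotor the softer the vibration, while every other vibrational term stays harmonic. That treatment yields a barrier that comes to 28.9 kcal/mol in free energy (low modes after Grimme, 1 atm) above the separated molecules at ωB97M-V/def2-TZVP//B3LYP-D3(BJ)/def2-SVP in the gas phase.

The standard state is the last switch. The other choice gives a barrier that comes to 26.3 kcal/mol in free energy (harmonic, 1 M) above the separated molecules at ωB97M-V/def2-TZVP//B3LYP-D3(BJ)/def2-SVP in the gas phase. With the low-mode treatment kept, the figure is a barrier that comes to 27.0 kcal/mol in free energy (low modes after Grimme, 1 M) above the separated molecules at ωB97M-V/def2-TZVP//B3LYP-D3(BJ)/def2-SVP in the gas phase.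

Now I leave the kind of energy alone and ask what the method does, with the atoms held where they are. Keeping the structures of the saddle point and of the minima on both sides as B3LYP-D3(BJ)/def2-SVP gave them, the barrier in electronic energy above the separated molecules in the gas phase is 10.2 kcal/mol at B3LYP-D3(BJ)/def2-SVP, 16.4 kcal/mol at B3LYP/6-31G(d), 15.2 kcal/mol at ωB97X-D/6-311+G(d,p), 17.6 kcal/mol at ωB97X-D/def2-TZVP and 14.8 kcal/mol at ωB97M-V/def2-TZVP. Taking them in turn, set against B3LYP-D3(BJ)/def2-SVP, B3LYP/6-31G(d)//B3LYP-D3(BJ)/def2-SVP raises the barrier, counted from the separated molecules, by 6.2 kcal/mol; both barriers are in electronic energy in the gas phase. Next, set against B3LYP-D3(BJ)/def2-SVP, ωB97X-D/6-311+G(d,p)//B3LYP-D3(BJ)/def2-SVP raises the barrier, counted from the separated molecules, by 5.0 kcal/mol; both barriers are in electronic energy in the gas phase. Then, set against B3LYP-D3(BJ)/def2-SVP, ωB97X-D/def2-TZVP//B3LYP-D3(BJ)/def2-SVP raises the barrier, counted from the separated molecules, by 7.4 kcal/mol; both barriers are in electronic energy in the gas phase.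

Where does the step lead? The step comes out with a reaction energy of -33.9 kcal/mol in electronic energy between the minima at the two ends of the path at B3LYP-D3(BJ)/def2-SVP in the gas phase. It also comes out with a reaction energy of -41.6 kcal/mol in electronic energy between the minima at the two ends of the path at ωB97M-V/def2-TZVP//B3LYP-D3(BJ)/def2-SVP in the gas phase.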